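`C=C(OC)/[CH:9]=[CH:2]\[CH:7]=[CH:8]/[CH2:3]C(F)(F)F`

The trifluoromethyl group sits on C3, a saturated carbon that also bears H3. The methoxy-substituted vinyl group sits on C9, an alkene carbon at the other end of the chain C9, C2, C7, C8, C3. The step as drawn is `C=C(OC)/[CH:9]=[CH:2]\[CH:7]=[CH:8]/[CH2:3]C(F)(F)F>>C=C(OC)[CH2:9]/[CH:2]=[CH:7]\[CH:8]=[CH:3]\C(F)(F)F`. The step drawn here, read from left to right, is a [1,5]-sigmatropic hydrogen shift. The H3-C3 bond breaks and the H3-C9 bond forms. C3-C8 and C7-C2 rise to double bonds, while C8-C7 and C2-C9 drop to single bonds.

The forecaster reasoned that the trifluoromethyl group would leave H3 loosely bound. It expected a push-pull polarisation between the two ends of the chain. That polarisation should give the migrating hydrogen partial protonic character and should make the barrier smaller than that of the parent process. The forecaster assumed that the lowest minimum of the reactant would be an extended conformer. Reaching the reactive s-cis shape should therefore cost a little. The forecaster concluded that the barrier should stay somewhat below the parent value. For the overall energy, the forecaster expected the reactant to benefit from a conjugated triene fed by its enol ether end. It thought the product would have an isolated enol ether and a diene capped by a poorer conjugating partner. The new trans double bond should compensate only modestly. The forecaster concluded that the step would be slightly uphill.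

Barriers are counted from the reactant at its lowest located minimum; unless something else is named they are given in electronic energy, in the gas phase, at ωB97M-V/def2-TZVP//B3LYP-D3(BJ)/def2-SVP. The calculation places the saddle point at a barrier of 39.7 kcal/mol in electronic energy above the reactant at its lowest located minimum at ωB97M-V/def2-TZVP//B3LYP-D3(BJ)/def2-SVP in the gas phase. The blind forecast of 33.0 kcal/mol for the barrier in electronic energy above the reactant at its lowest located minimum at ωB97M-V/def2-TZVP//B3LYP-D3(BJ)/def2-SVP in the gas phase was 6.7 kcal/mol too low.

With zero-point energy included, the step has a barrier of 36.0 kcal/mol in electronic energy with zero-point energy above the reactant at its lowest located minimum at ωB97M-V/def2-TZVP//B3LYP-D3(BJ)/def2-SVP in the gas phase. The enthalpy scale shows a barrier of 35.5 kcal/mol in enthalpy above the reactant at its lowest located minimum at ωB97M-V/def2-TZVP//B3LYP-D3(BJ)/def2-SVP in the gas phase. The harmonic free energy comes to a barrier of 36.9 kcal/mol in free energy (harmonic, 1 atm) above the reactant at its lowest located minimum at ωB97M-V/def2-TZVP//B3LYP-D3(BJ)/def2-SVP in the gas phase. Treating the low modes after Grimme gives a barrier of 36.6 kcal/mol in free energy (low modes after Grimme, 1 atm) above the reactant at its lowest located minimum at ωB97M-V/def2-TZVP//B3LYP-D3(BJ)/def2-SVP in the gas phase. A standard state is the reference concentration to which a free energy refers, given either as a gas pressure or as a molarity. On the molar standard state, the harmonic treatment has a barrier of 36.9 kcal/mol in free energy (harmonic, 1 M) above the reactant at its lowest located minimum at ωB97M-V/def2-TZVP//B3LYP-D3(BJ)/def2-SVP in the gas phase. The Grimme treatment has a barrier of 36.6 kcal/mol in free energy (low modes after Grimme, 1 M) above the reactant at its lowest located minimum at ωB97M-V/def2-TZVP//B3LYP-D3(BJ)/def2-SVP in the gas phase.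

The path ends with a reaction energy of 0.9 kcal/mol in electronic energy between the minima at the two ends of the path at ωB97M-V/def2-TZVP//B3LYP-D3(BJ)/def2-SVP in the gas phase. The same minima show a reaction energy of 2.0 kcal/mol in electronic energy between the minima at the two ends of the path at B3LYP-D3(BJ)/def2-SVP in the gas phase. The relaxed molecules show a reaction energy of 2.1 kcal/mol in electronic energy between the separate, relaxed molecules of the two sides at ωB97M-V/def2-TZVP//B3LYP-D3(BJ)/def2-SVP in the gas phase. The blind forecast of 3.0 kcal/mol for the reaction energy in electronic energy between the separate, relaxed molecules of the two sides at ωB97M-V/def2-TZVP//B3LYP-D3(BJ)/def2-SVP in the gas phase was 0.9 kcal/mol too high, which counts as a hit.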